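Question: how does the rearrangement `Fc1cc(F)cc([C:3]([CH2:9][O:4][CH:1]=[CH2:5])=[CH2:7])c1>>Fc1cc(F)cc([C:3](=[CH2:9])[CH2:7][CH2:5][CH:1]=[O:4])c1` run along its computed path, where does its transition state lie, and how high is its barrier?

Start with the reactant `[CH2:5]=[CH:1][O:4][CH2:9][C:3](=[CH2:7])c1cc(F)cc(F)c1` as drawn. O4 is an ether oxygen between two carbon fragments. On one side it is bonded to C1, a vinyl carbon whose double bond ends in the methylene C5. On the other side it is bonded to the methylene C9, and C9 is bonded to C3. C3 bears the difluorophenyl ring and holds a double bond to the terminal methylene C7. The atoms C5, C1, O4, C9, C3 and C7 make up the chain that reacts. In the product `[CH2:9]=[C:3]([CH2:7][CH2:5][CH:1]=[O:4])c1cc(F)cc(F)c1` a new bond C5-C7 forms and O4-C9 breaks. C1-O4 rises to a double bond, giving an aldehyde. C9-C3 rises to a double bond as well, still next to the aryl ring. C5-C1 drops to a single bond, and C3-C7 drops to a single bond. At the transition state the reacting atoms form a ring of six atoms in a chair shape.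

What would one say from the structures alone? The forecaster reasoned that the bond changes of this ring would run as a single stage through one transition state. It thought that the aryl group on C3 should stabilise radical-like character developing at that carbon and the emerging conjugated alkene, so that the barrier should come out a little under that of an unsubstituted parent. The fluorines were expected to dampen this effect only slightly. The forecaster argued that the same aryl group would stabilise a partly dissociated transition state, so that the cleavage of O4-C9 should run before the formation of C5-C7; that premise is probably mistaken, since the aryl group sits on the middle carbon of the allyl unit, where it does little to stabilise a separating allyl fragment. The transition state was expected to be central.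

Now to the calculation, with two conventions stated at the outset: barriers are counted from the minimum at the reactant end of the path; unless something else is named they are given in electronic energy, in the gas phase, at B3LYP-D3(BJ)/def2-SVP; charges are IAO charges and bond orders are Wiberg bond orders in the IAO basis.

Look at the two ends of the chain and at the ether bond on the reactant side of the path: at 26% of the stretch of the path in which the bonds change the electronic energy at B3LYP-D3(BJ)/def2-SVP in the gas phase is 21.8 kcal/mol above the minimum at the reactant end of the path, with C5-C7 at 2.43 Å (bond order 0.16), O4-C9 at 1.65 Å (0.73). Where is the top? In the calculation the transition state comes at 43% of the stretch of the path in which the bonds change. On its position, the blind forecast that the transition state would be central holds: judged by how far the bond changes have come, the transition state is central.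

The height of that top is a 26.4 kcal/mol barrier in electronic energy above the minimum at the reactant end of the path at B3LYP-D3(BJ)/def2-SVP in the gas phase. A single-point energy on the same geometry gives a 30.5 kcal/mol barrier in electronic energy above the minimum at the reactant end of the path at ωB97M-V/def2-TZVP//B3LYP-D3(BJ)/def2-SVP in the gas phase. The blind forecast of 27.0 kcal/mol for the barrier in electronic energy above the minimum at the reactant end of the path at B3LYP-D3(BJ)/def2-SVP in the gas phase lies 0.6 kcal/mol over the calculated value and counts as a hit.

Beyond the top the same two bonds are the ones to watch, now on the product side: at 76% of the stretch of the path in which the bonds change the electronic energy at B3LYP-D3(BJ)/def2-SVP in the gas phase is 11.2 kcal/mol above the minimum at the reactant end of the path, with C5-C7 at 1.89 Å (bond order 0.78), O4-C9 at 2.18 Å (0.13).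

Do the bonds change in separate episodes? For the shape of the path, the blind forecast that the path would run in one stage holds: along the path the bonds change in one stage. Each of the two sigma bonds has a midpoint of its own on the path: O4-C9 reaches half of its change at 44% of the stretch of the path in which the bonds change, and C5-C7 reaches half of its change at 53% of that stretch. As to the sequence, the blind forecast that O4-C9 would change before C5-C7 along the path has the numbers leaning in its favour: they put O4-C9 ahead, though not by enough on every measure for a firm call.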